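`CO[C@H:5]1[CH2:1][C:6](C(F)(F)F)=[N:9]1>>CO/[CH:5]=[N:9]/[C:6](C(F)(F)F)=[CH2:1]`

`CCC[C@H:5]1[CH2:1][C:6](C(F)(F)F)=[N:9]1>>CCC/[CH:5]=[N:9]/[C:6](C(F)(F)F)=[CH2:1]`

Each of the two reactions drawn here, read from left to right, is a four-electron ring opening of a 1-azetine.

Both members share the same four-membered ring, closed by C1, C5, N9 and C6, with C6 doubly bonded to N9. In both, C1 is a methylene unit, C6 bears a trifluoromethyl group, and C5 is a stereocentre with one hydrogen and one further group. That further group is the one change between the two reactions: the methoxy member has a methoxy group, attached to C5 through its oxygen, and the propyl member has a propyl group, an unbranched chain of three carbons attached to C5 through its end carbon. The changed group therefore sits directly on a reacting atom, one that gives up a ring bond. In both members, C1-C5 breaks, and the ring opens at that point. In the same step, C1-C6 rises to a double bond, N9-C5 rises to a double bond, and C6-N9 drops to a single bond. Each product is an open chain in which the C6-N9 bond stands between two double bonds. C1 is its terminal methylene unit, the trifluoromethyl group remains on C6, and C5 retains its hydrogen and the group that defines the member.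

The numbers compared are electronic energies at B3LYP-D3(BJ)/def2-SVP; the energies in both media rest on the geometries optimised in the gas phase; a gap is called only where it is larger than 1.0 kcal/mol; for either member a barrier is the height above the reactant at its lowest located minimum. The methoxy member's barrier stands at 21.5 kcal/mol and the propyl member's at 32.0 kcal/mol in the gas phase: the two lie 10.5 kcal/mol apart, and the methoxy member has the lower barrier. For the methoxy member the barrier in a conductor-like polarizable continuum model of toluene is 21.5 kcal/mol, for the propyl member it is 31.9 kcal/mol: the methoxy member has the lower barrier, by 10.4 kcal/mol. Set against the gas phase, the conductor-like model of toluene moves the methoxy member's barrier by 0.0 kcal/mol and the propyl member's by -0.1 kcal/mol: the gap (the propyl member's barrier less the methoxy member's) goes from +10.5 kcal/mol to +10.4 kcal/mol and so moves by 0.1 kcal/mol. With 399 pairs of 336 reactions of this class counted, by size, the median move is 0.2 kcal/mol for a barrier and 0.2 kcal/mol for a gap, and eight gaps of ten move by 0.5 kcal/mol or less; of the 266 pairs whose gap is called in the gas phase, the order in the conductor-like model of toluene is the same in 256, the reverse in none and too close to call in 10; this pair is one of those counted. Turning to a further pair of the class, the gap in the gas phase stands for the gap in the conductor-like model of toluene, give or take 0.5 kcal/mol in eight cases of ten; a single barrier moves no further here than a gap: 0.2 kcal/mol in the median against 0.2 kcal/mol; none of these numbers says how accurate the continuum model is. With 0.1 kcal/mol, the move of this pair's gap lies within the allowance of 0.5 kcal/mol; the methoxy member has the lower barrier in the gas phase and in the conductor-like model of toluene alike: the order holds.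

How often such an estimate holds was counted on some computed cases of the class; for further cases it may hold less often.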